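`C/[N+:4]([CH2-:7])=[CH:5]/C.C[C:9]#[C:2]Br`

Student: A paper quotes one barrier for this cycloaddition, so how much does that number depend on the level behind it?

Tutor: Look at the ring of atoms in which the bonds change, and the numbers can wait a moment. At the saddle point the reacting atoms form a ring of five atoms: C7, N4 and C5 from one partner, C9 and C2 from the other. The whole step, with labels, is `C/[N+:4]([CH2-:7])=[CH:5]/C.C[C:9]#[C:2]Br>>C[N:4]1[CH2:7][C:2](Br)=[C:9](C)[C@@H:5]1C`.

The three-atom partner is `C/[N+:4]([CH2-:7])=[CH:5]/C`. Its nitrogen N4 carries a formal positive charge and a methyl group. On one side of N4 stands the methylene carbon C7 with a formal negative charge, on the other side C5, drawn with a double bond to N4 and bearing a methyl group. The two-atom partner is `C[C:9]#[C:2]Br`, an alkyne in which C9 bears a methyl group and C2 bears the bromine.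

Now read the product, `C[N:4]1[CH2:7][C:2](Br)=[C:9](C)[C@@H:5]1C`. C5-C9 forms and C7-C2 forms, and with these two new bonds a five-membered ring closes. C5-N4 drops to a single bond. The triple bond of the alkyne is drawn as a double bond in the product, with bromine and methyl still on its two carbons, and both formal charges are gone.

That much the drawings tell. What they leave open is the energy. How high is the climb from the two partners, held against each other, to the saddle point? And what happens to that height when the same structures are handed to another level?

Before any value, the convention: the level is B3LYP-D3(BJ)/def2-SVP in the gas phase and the energies are given in electronic energy, unless something else is named; a barrier is counted from the complex of the two partners. The saddle point and the minima on both sides were optimised there, and every other level is a single point on those structures.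

Take the other levels one by one, shifts ahead of heights. To begin, set against B3LYP-D3(BJ)/def2-SVP, M06-2X/6-31G(d)//B3LYP-D3(BJ)/def2-SVP moves the barrier, counted from the complex of the two partners, by 0.1 kcal/mol, which counts as about the same, both in electronic energy in the gas phase. Next, set against B3LYP-D3(BJ)/def2-SVP, PBE0-D3(BJ)/def2-TZVP//B3LYP-D3(BJ)/def2-SVP moves the barrier, counted from the complex of the two partners, by 0.2 kcal/mol, which counts as about the same, both in electronic energy in the gas phase. As the last of the three, set against B3LYP-D3(BJ)/def2-SVP, ωB97X-D/def2-SVP//B3LYP-D3(BJ)/def2-SVP raises the barrier, counted from the complex of the two partners, by 2.0 kcal/mol, both in electronic energy in the gas phase.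

Now the heights themselves, in the same sequence of levels: keeping the structures of the saddle point and of the minima on both sides as B3LYP-D3(BJ)/def2-SVP gave them, the barrier in electronic energy above the complex of the two partners in the gas phase is 4.3 kcal/mol at B3LYP-D3(BJ)/def2-SVP, 4.2 kcal/mol at M06-2X/6-31G(d), 4.5 kcal/mol at PBE0-D3(BJ)/def2-TZVP and 6.3 kcal/mol at ωB97X-D/def2-SVP.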